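Take nothing on trust and read the labels in `CC[C:8](/[CH:9]=[CH:5]/COC[CH:3]=[CH2:2])=[CH2:7]>>CC[C:8]1=[CH:9][C@@H:5]2COC[C@H:3]2[CH2:2][CH2:7]1`: the bonds to be made are C5-C3 and C7-C2, and no bond is broken outright. The other changes are changes of order. C5-C9 drops to a single bond, C8-C7 drops to a single bond and C3-C2 drops to a single bond. C9-C8 rises to a double bond.

Check what carries what. In the reactant, C7, C8, C9 and C5 stand in a row of four carbons, C7 is a methylene end and C8 carries the ethyl group. From C5 a chain runs through a methylene group, the oxygen and a second methylene group to C3, and C2 is the methylene end beyond C3. So C5-C3 closes one ring and C7-C2 closes the other. The product as drawn has a six-membered carbon ring fused to a five-membered ring that holds the oxygen.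

The step drawn here, read from left to right, is an intramolecular Diels-Alder reaction.

Now the terms of the account, fixed ahead of any figure. Here the level is B3LYP-D3(BJ)/def2-SVP in the gas phase, energies are told in electronic energy and a barrier is measured from the minimum at the reactant end of the path, save where something else is named. By bond order is meant the Wiberg bond order in the IAO basis.

Where does the transition state lie? The transition state comes at 47% of the stretch of the path in which the bonds change. How long are C5-C3 and C7-C2 at the saddle point, and what bond order does each carry? 47% into the stretch of the path in which the bonds change, the electronic energy at B3LYP-D3(BJ)/def2-SVP in the gas phase stands at 18.6 kcal/mol above the minimum at the reactant end of the path; C5-C3 is 2.18 Å long (bond order 0.34), C7-C2 is 2.31 Å long (0.36).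

How high is the barrier to making C5-C3 and C7-C2? The calculation gives a barrier of 18.6 kcal/mol above the minimum at the reactant end of the path, in electronic energy at B3LYP-D3(BJ)/def2-SVP in the gas phase. Beside it stands a barrier of 23.5 kcal/mol above the minimum at the reactant end of the path, in electronic energy at ωB97M-V/def2-TZVP//B3LYP-D3(BJ)/def2-SVP in the gas phase.

Does C7-C2 stand ahead of C5-C3 at that point, or the reverse? At the transition state, C7-C2 and C5-C3 are about equally far along. And along the path, does C5-C3 change with C7-C2 or one after the other? Along the path C7-C2 and C5-C3 change together. Where exactly is each of them half changed, if one wants to test that claim? C5-C3 is half changed at 56% of the stretch of the path in which the bonds change, and C7-C2 is half changed at 55% of that stretch. The path runs in one stage. And where does the change of C5-C3 and C7-C2 stand on average at the transition state, judged by the bonds? Judged by how far the bond changes have come at the transition state, 35% on average (under 40% early, over 60% late), the transition state is early; the per cent of the stretch says where it lies on the way, which is another measure.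

How long are C5-C3 and C7-C2 towards the close of the stretch, and what bond order has each reached? 97% into the stretch of the path in which the bonds change, the electronic energy at B3LYP-D3(BJ)/def2-SVP in the gas phase stands at 21.9 kcal/mol below the minimum at the reactant end of the path; C5-C3 is 1.64 Å long (bond order 0.91), C7-C2 is 1.72 Å long (0.94). Careful here: at 97% of that stretch the path is not yet at its end: the energy there lies 16.5 kcal/mol above the minimum at the product end of the path. The balance is a reaction energy of -38.4 kcal/mol between the minima at the two ends of the path, in electronic energy at B3LYP-D3(BJ)/def2-SVP in the gas phase.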